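`C[C@@H:3]1[C:6](=O)[CH:9]=[C:4]1c1c(F)c(F)c(F)c(F)c1F>>C/[CH:3]=[C:4](/c1c(F)c(F)c(F)c(F)c1F)[CH:9]=[C:6]=O`

`CCOC(=O)[C:4]1=[CH:9][C:6](=O)[C@@H:3]1C>>CCOC(=O)/[C:4]([CH:9]=[C:6]=O)=[CH:3]/C`

Each of the two reactions drawn here, read from left to right, is an electrocyclic ring opening of a cyclobutenone to a vinylketene.

The one change in constitution between the two structures lies on C4: the pentafluorophenyl member carries there a benzene ring with five fluorine atoms, bonded through a ring carbon, and the ethoxycarbonyl member carries an ester group, bonded through its carbonyl carbon. Everything else in the two drawings is identical, except that C3 is drawn with opposite configurations in the two reactants, which has no bearing on the barriers. Each reactant is a four-membered carbocycle with one carbon-carbon double bond and one ketone group. Around the ring run C3, C6, C9 and C4: C3 is a stereocentre bearing a methyl group and a hydrogen, C6 is the carbonyl carbon, C9 bears a hydrogen, and C4 is joined to C9 by the ring double bond. In both reactions the bond C6-C3 breaks and the ring opens; no new bond forms between atoms that were apart. C6-C9 rises to a double bond, C4-C3 rises to a double bond, and C9-C4 drops to a single bond. The varied group stands on neither end of the breaking bond: C4 is next to C3, one of those ends, and C4 is itself an end of C4-C3 and of C9-C4. Each product is an open-chain vinylketene, with the methyl group on C3 at one end of the carbon chain, the varied group on C4 within the chain, and the ketene oxygen on C6 at the other end.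

All barriers here are electronic energies in the gas phase; at 1.0 kcal/mol or less a gap counts as too close to call; for either member a barrier is the height above the reactant at its lowest located minimum; no structure is optimised anew for either level: the geometries are those of B3LYP-D3(BJ)/def2-SVP.

The pentafluorophenyl member comes to a barrier of 32.8 kcal/mol at M06-2X/def2-TZVP, the ethoxycarbonyl member to one of 30.9 kcal/mol: the two lie 1.9 kcal/mol apart, and the ethoxycarbonyl member has the lower barrier.

The pentafluorophenyl member's barrier stands at 33.7 kcal/mol and the ethoxycarbonyl member's at 31.8 kcal/mol at ωB97M-V/def2-TZVP; between the two lies a gap of 1.9 kcal/mol, the ethoxycarbonyl member being the lower.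

Set against M06-2X/def2-TZVP, ωB97M-V/def2-TZVP moves the pentafluorophenyl member's barrier by +0.9 kcal/mol and the ethoxycarbonyl member's by +0.9 kcal/mol: taken as the ethoxycarbonyl member's barrier less the pentafluorophenyl member's, the gap is -1.9 kcal/mol before the change and after, no move to the tenth.

Among 350 counted pairs that 307 reactions of the class form, the sizes of the moves have these medians: 0.8 kcal/mol for a barrier, 0.2 kcal/mol for a gap; for eight of ten gaps the move is 0.4 kcal/mol or less; the order that is called at M06-2X/def2-TZVP, in 223 pairs, stands at ωB97M-V/def2-TZVP in 205, is turned round in none and is too close to call in 18; this pair is one of those counted.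

When a further pair of the class is taken up, the gap at ωB97M-V/def2-TZVP is usually found within 0.4 kcal/mol of the gap at M06-2X/def2-TZVP; a single barrier is another matter: its median move, 0.8 kcal/mol, is at least twice the gap's, 0.2 kcal/mol; the 0.4 kcal/mol comes from the spread of the gaps' moves and holds nothing of the error of either level.

The gap of this pair moves by 0.0 kcal/mol, which lies within the 0.4 kcal/mol of eight in ten; the pair's order holds: the ethoxycarbonyl member has the lower barrier at M06-2X/def2-TZVP and at ωB97M-V/def2-TZVP.

How often such an estimate holds was counted on some computed cases of the class; for further cases it may hold less often.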